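What does this sulfide do in this step, and how high is its barrier?

Look at which groups sit on the reacting atoms in `CC[C:1]([S:8][CH2:9][CH:5]=[CH2:6])=[CH2:3]>>CC[C:1](=[S:8])[CH2:3][CH2:6][CH:5]=[CH2:9]`. As drawn, from left to right, this step is a Claisen-type [3,3]-sigmatropic rearrangement of an allyl vinyl or allyl aryl ether, sulfide or amine. On the left, S8 links C1 to C9. C1 carries an ethyl group and is double-bonded to C3, a terminal methylene. C9 is a methylene joined to C5, which bears one hydrogen and is double-bonded to C6, another terminal methylene. Now the changes: S8-C9 breaks, and C3-C6 forms between the two methylene ends. C1-S8 rises to a double bond, while C3-C1 drops to a single bond. C9-C5 rises to a double bond, while C5-C6 drops to a single bond. What is new in the product is a thioketone at C1 and a terminal alkene between C5 and C9. At the saddle point the six reacting atoms form a ring, boat in shape.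

Measured from the reactant at its lowest located minimum, the two barriers share one level, B3LYP-D3(BJ)/def2-SVP in the gas phase, which also gave geometries and harmonic frequencies; in this class one molecule passes through the saddle point. Zero-point energy is what a molecule's vibrations keep at absolute zero; a barrier takes in its change from starting point to saddle point. A correction of -0.4 kcal/mol leads from this step's barrier of 23.4 kcal/mol in electronic energy to 23.0 kcal/mol with zero-point energy. 2,211 of this class's steps give a median correction of -1.4 kcal/mol; their middle four fifths span -1.8 kcal/mol to -0.9 kcal/mol; the step told here lies over that range. On a further step of the class take 1.4 kcal/mol off the electronic barrier and keep a margin of 0.5 kcal/mol: that held in at least four of five counted steps. The rule's answer for this step is 22.0 kcal/mol, the calculated barrier 23.0 kcal/mol; they part by 1.0 kcal/mol: outside the margin. B3LYP-D3(BJ)/def2-SVP puts this step's electronic barrier too low: on the same geometries ωB97M-V/def2-TZVP gives 31.3 kcal/mol.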